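`O=C[C:4]([CH:2]=[CH2:9])=[CH2:8].c1ccc([CH:5]=[S:7])cc1`

What does the one group on C4 do to the transition state of this ring closure: `O=C[C:4]([CH:2]=[CH2:9])=[CH2:8].c1ccc([CH:5]=[S:7])cc1>>O=C[C:4]1=[CH:2][CH2:9][S:7][C@H:5](c2ccccc2)[CH2:8]1`? That drawing is the formyl member, with the diene `C=CC(=C)C=O` and the partner `S=Cc1ccccc1`. The methoxy member changes one thing: the diene is now `C=CC(=C)OC`, the partner stays, and the product is `COC1=CCS[C@H](c2ccccc2)C1`.

Off the drawings: C8-C5 and C9-S7 are the two bonds that form, and the new ring holds six atoms, C4, C2, C9, S7, C5 and C8. C5-S7, C4-C8 and C2-C9 each drop to a single bond, and C4-C2 rises to a double bond. The varied group hangs on C4, an atom that gains no new bond of its own. C4 is bonded directly to C8, one of the atoms that does, and lies two bonds from C9 through C2. So the group sits next to a bond-forming atom, on neither of the new bonds.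

Open points. Does the barrier move at all, and in which direction? Does the change show at C8-C5, the new bond at the atom beside C4, or at C9-S7, at the far end of the diene?

Barrier now, and the ground rules with it: unless something else is named, barriers are counted from the separated molecules and given in electronic energy, in the gas phase, at ωB97M-V/def2-TZVP//B3LYP-D3(BJ)/def2-SVP. For the swap itself, from the formyl member to the methoxy member the barrier in electronic energy above the separated molecules at ωB97M-V/def2-TZVP//B3LYP-D3(BJ)/def2-SVP in the gas phase goes up by 1.3 kcal/mol, from 6.8 kcal/mol to 8.1 kcal/mol.

Next, into each transition state, one bond at a time. Begin at the end of the diene beside the group: C8-C5 at the transition state of the methoxy member, 2.20 Å, is shorter than that bond at the transition state of the formyl member, 2.28 Å. Over at the other end of the diene, C9-S7 at the transition state of the formyl member, 2.50 Å, is shorter than that bond at the transition state of the methoxy member, 2.56 Å.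

Then how far each bond has come, and here by bond order is meant the Wiberg bond order in the IAO basis, at B3LYP-D3(BJ)/def2-SVP. Bond by bond, C8-C5 has made 33% of its change in bond order at the transition state of the formyl member, and C9-S7 has made 34% of its change in bond order. At the transition state of the formyl member, C9-S7 and C8-C5 are about equally far along. Turning to the other diene, C8-C5 has made 38% of its change in bond order at the transition state of the methoxy member, and C9-S7 has made 30% of its change in bond order. Across the pair, for the bond at the far end, the share of its change in bond order that C9-S7 has made at the transition state of the formyl member, 34%, and that at the transition state of the methoxy member, 30%, are about the same.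

Where do the two sit on the path? The transition state is early in both members. And where does the step end? The reaction energy in electronic energy between the separate, relaxed molecules of the two sides at ωB97M-V/def2-TZVP//B3LYP-D3(BJ)/def2-SVP in the gas phase for the methoxy member, -39.9 kcal/mol, is higher than that for the formyl member, -44.0 kcal/mol.

Does the barrier in this pair go along with a distance at the transition state?

In this pair the lower barrier in electronic energy above the separated molecules at ωB97M-V/def2-TZVP//B3LYP-D3(BJ)/def2-SVP in the gas phase goes with the shorter C9-S7 distance at the transition state.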